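Student: Which bonds have to be made and broken in `O=[C:3]([CH:6]=[N+:1]=[N-:2])[CH2:8]c1ccco1>>[N:2]#[N:1].O=[C:3]=[CH:6][CH2:8]c1ccco1`, and how far does its barrier move between two kinds of calculation?

Tutor: Two bonds have to break, C8-C3 and C6-N1, and one has to form, C8-C6. As drawn, from left to right, this step is a Wolff rearrangement. The reactant, `[N-:2]=[N+:1]=[CH:6][C:3](=O)[CH2:8]c1ccco1`, is a diazo ketone: the carbonyl carbon C3 carries its oxygen, the methylene carbon C8 and the diazo carbon C6. C6 bears one hydrogen and is double-bonded to N1, which has a positive formal charge; N1 is double-bonded to N2, which has a negative one. C8 bears two hydrogens and a furan ring, a five-membered ring with one oxygen, joined through the ring carbon next to that oxygen. C6-N1 breaks, and N1 and N2 leave as dinitrogen, `N#N`, with a triple bond between them. The other product, `O=[C:3]=[CH:6][CH2:8]c1ccco1`, is a ketene: C3-C6 rises to a double bond, C3 now bears just its oxygen and C6, and C6 bears its hydrogen and C8. The geometries come from B3LYP-D3(BJ)/def2-SVP; the barriers, electronic energies in the gas phase, count from the reactant at its lowest located minimum. This step's barrier reads 39.5 kcal/mol at M06-2X/def2-TZVP and 35.9 kcal/mol at ωB97M-V/def2-TZVP, a move by -3.6 kcal/mol. That move has a median of -4.0 kcal/mol in its class (107 steps computed alike) and runs from -4.3 kcal/mol to -3.7 kcal/mol in eight of ten: this step lies over the upper end of that span. For a next step of this class computed alike, add the class's median to its barrier at M06-2X/def2-TZVP and allow 0.3 kcal/mol either way for the barrier at ωB97M-V/def2-TZVP: of the steps counted, eight of ten or more bear that out. If nothing is added, this step's barrier at M06-2X/def2-TZVP is 3.6 kcal/mol off the one at ωB97M-V/def2-TZVP; adding the median gives 35.5 kcal/mol and leaves 0.4 kcal/mol: outside the allowance. The 107 steps counted include this step.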